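`C[C@@]1(C(F)(F)F)C[C@:4]2(C)[N:8]=[N:6][C@H:2]1[N:1]=[N:5]2`

C4-N5 and N1-C2 have to break, and these are the only two bonds that are lost. N5-N1 rises to a triple bond, and N1 and N5 leave as a nitrogen molecule, `[N:1]#[N:5]`. In the ring that stays behind, C4-N8 and C2-N6 each rise to a double bond, while N6-N8 drops to a single bond.

What exactly is being taken apart? The reactant `C[C@@]1(C(F)(F)F)C[C@:4]2(C)[N:8]=[N:6][C@H:2]1[N:1]=[N:5]2` is a bicycle with C4 and C2 as its bridgeheads. Three bridges join them: one runs through N8 and N6, one through N5 and N1, and one through a methylene group and a carbon bearing a methyl and a trifluoromethyl group. C4 carries a methyl group of its own. Removing the bridge of N1 and N5 leaves `CC1=NN=C[C@](C)(C(F)(F)F)C1`, a six-membered ring.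

The saddle point and the minima on both sides were optimised at B3LYP-D3(BJ)/def2-SVP, and every other level here is a single point on those geometries. The level is B3LYP-D3(BJ)/def2-SVP in the gas phase and the energies are given in electronic energy, unless something else is named; a barrier is counted from the reactant at its lowest located minimum. A sceptic has to ask two things: how high is the barrier at each level, and how large is the difference from the level of the geometries?

The starting value is a 9.3 kcal/mol barrier in electronic energy above the reactant at its lowest located minimum at B3LYP-D3(BJ)/def2-SVP in the gas phase. What does a change of basis set alone give? On those geometries, that change brings a 9.3 kcal/mol barrier in electronic energy above the reactant at its lowest located minimum at B3LYP-D3(BJ)/6-31G(d)//B3LYP-D3(BJ)/def2-SVP in the gas phase. The next two levels share a functional and differ in basis set. The first of them gives a 10.8 kcal/mol barrier in electronic energy above the reactant at its lowest located minimum at M06-2X/6-311+G(d,p)//B3LYP-D3(BJ)/def2-SVP in the gas phase. The second gives a 10.6 kcal/mol barrier in electronic energy above the reactant at its lowest located minimum at M06-2X/def2-TZVP//B3LYP-D3(BJ)/def2-SVP in the gas phase. A third functional remains, and with it the calculation has an 11.6 kcal/mol barrier in electronic energy above the reactant at its lowest located minimum at PBE0-D3(BJ)/def2-TZVP//B3LYP-D3(BJ)/def2-SVP in the gas phase.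

What of the two sides of the step, taken in the same order? For the loss of the nitrogen molecule, the calculation has a reaction energy in electronic energy between the separate, relaxed molecules of the two sides at B3LYP-D3(BJ)/def2-SVP in the gas phase that comes to -35.0 kcal/mol. The change of basis set brings a reaction energy in electronic energy between the separate, relaxed molecules of the two sides at B3LYP-D3(BJ)/6-31G(d)//B3LYP-D3(BJ)/def2-SVP in the gas phase that comes to -33.1 kcal/mol. Next comes a reaction energy in electronic energy between the separate, relaxed molecules of the two sides at M06-2X/6-311+G(d,p)//B3LYP-D3(BJ)/def2-SVP in the gas phase that comes to -38.8 kcal/mol. The level after it contributes a reaction energy in electronic energy between the separate, relaxed molecules of the two sides at M06-2X/def2-TZVP//B3LYP-D3(BJ)/def2-SVP in the gas phase that comes to -40.6 kcal/mol. The remaining level contributes a reaction energy in electronic energy between the separate, relaxed molecules of the two sides at PBE0-D3(BJ)/def2-TZVP//B3LYP-D3(BJ)/def2-SVP in the gas phase that comes to -30.9 kcal/mol.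

How large is each difference in the barrier, then, once it is stated outright? For the change of basis set, in electronic energy in the gas phase, the change from B3LYP-D3(BJ)/def2-SVP to B3LYP-D3(BJ)/6-31G(d)//B3LYP-D3(BJ)/def2-SVP moves the barrier, counted from the reactant at its lowest located minimum, by 0.0 kcal/mol, which counts as about the same. For the next level, in electronic energy in the gas phase, the change from B3LYP-D3(BJ)/def2-SVP to M06-2X/6-311+G(d,p)//B3LYP-D3(BJ)/def2-SVP raises the barrier, counted from the reactant at its lowest located minimum, by 1.5 kcal/mol. For the level that shares its functional, in electronic energy in the gas phase, the change from B3LYP-D3(BJ)/def2-SVP to M06-2X/def2-TZVP//B3LYP-D3(BJ)/def2-SVP raises the barrier, counted from the reactant at its lowest located minimum, by 1.4 kcal/mol. And for the third functional, in electronic energy in the gas phase, the change from B3LYP-D3(BJ)/def2-SVP to PBE0-D3(BJ)/def2-TZVP//B3LYP-D3(BJ)/def2-SVP raises the barrier, counted from the reactant at its lowest located minimum, by 2.4 kcal/mol.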